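`Cl[C:7](=[CH2:5])[CH:2]=[O:3].C1C[CH:4]=[CH:6]O1`

Note to self on this one. Chlorine on C7, one hydrogen and a double-bonded O3 on C2, a ring oxygen on C6 and a ring methylene on C4: that is what stands at the reacting atoms in `Cl[C:7](=[CH2:5])[CH:2]=[O:3].C1C[CH:4]=[CH:6]O1>>Cl[C:7]1=[CH:2][O:3][C@H:6]2OCC[C@H:4]2[CH2:5]1`. As drawn, from left to right, this step is a hetero-Diels-Alder reaction of a heterodiene with an alkene. The aldehyde `[CH2:5]=[C:7](Cl)[CH:2]=[O:3]` supplies the heterodiene, a chain of four atoms running C5, C7, C2, O3. C5 is a terminal methylene, double-bonded to C7. C7 carries the chlorine and is singly bonded to the aldehyde carbon C2, which is double-bonded to O3. The other molecule, `[CH:4]1=[CH:6]OCC1`, is a dihydrofuran, a five-membered cyclic enol ether. Its double bond between C4 and C6 is the alkene. C6 is bonded to the ring oxygen, C4 to a ring methylene, and each has one hydrogen. The chlorine stays on C7 and the ring oxygen stays on C6 throughout.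

Two bonds form. C5-C4 forms between the methylene end of the heterodiene and the alkene carbon that carries the ring methylene. O3-C6 forms between the aldehyde oxygen and the alkene carbon that carries the ring oxygen. Four bonds change order as drawn: C5-C7 drops to a single bond, C2-O3 drops to a single bond, C4-C6 drops to a single bond, and C7-C2 rises to a double bond. At the saddle point the reacting atoms form a ring of six atoms, and the shape is exo.

The product `Cl[C:7]1=[CH:2][O:3][C@H:6]2OCC[C@H:4]2[CH2:5]1` has a new six-membered ring, fused to the old five-membered ring through the shared atoms C4 and C6. C6 now bears O3 beside the ring oxygen, C4 bears the methylene C5, and the chlorine stands on the new ring alkene at C7.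

Counted from the separated molecules: electronic energies, gas phase, geometries from B3LYP-D3(BJ)/def2-SVP throughout. At B3LYP/def2-SVP this step's barrier is 16.6 kcal/mol, at B3LYP-D3(BJ)/def2-SVP 9.9 kcal/mol: a move by -6.7 kcal/mol. Its class, 153 steps computed alike, has a median of -7.4 kcal/mol for that change, with eight of ten from -8.5 kcal/mol to -6.5 kcal/mol: this step lies inside that span. A next step of this class computed alike: its barrier at B3LYP/def2-SVP plus the class's median, give or take 1.1 kcal/mol, is what to expect at B3LYP-D3(BJ)/def2-SVP: it held in eight of ten or more of these steps. On this step itself 16.6 kcal/mol with the median added gives 9.2 kcal/mol, 0.7 kcal/mol from the 9.9 kcal/mol at B3LYP-D3(BJ)/def2-SVP: within that allowance; taken as it is, the barrier at B3LYP/def2-SVP misses that at B3LYP-D3(BJ)/def2-SVP by 6.7 kcal/mol; this step is one of the 153 steps counted.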